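As drawn, the three-atom partner `[CH2:8]=[O+:6][O-:5]` carries a methylene end at C8, a formally positive O6 in the middle and a formally negative terminal O5. The alkene `CC(=O)/[CH:9]=[CH:4]/N(C)C` bears an acetyl group on C9 and a dimethylamino group on C4. Two bonds form, C8-C9 and O5-C4. They close the five-membered ring of `CC(=O)[C@H:9]1[CH2:8][O:6][O:5][C@@H:4]1N(C)C`, in which two neighbouring oxygen atoms sit between carbon atoms. C8-O6 drops to a single bond, and C9-C4 drops to a single bond as well. The saddle point that was located has the endo shape, with the acetyl carbonyl group s-trans to the alkene's double bond.

The forecaster mistakenly reasoned that the amino group should make C4 the nucleophilic end of the alkene and that the acetyl group should make C9 the electrophilic end, when in fact these groups make C9 the nucleophilic end and C4 the electrophilic one. It reasoned that each end would meet its counterpart in the three-atom partner. The forecaster judged the three-atom partner to be a high-energy species, so the barrier was expected to be positive and small. The lost conjugation of the alkene and the endo arrangement were expected to keep it from vanishing. For the reaction energy, the forecaster argued that trading pi bonding for two sigma bonds should release much energy, trimmed by that same lost conjugation.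

A convention is needed before any energy: barriers are counted from the separated molecules; unless something else is named they are given in electronic energy, in the gas phase, at ωB97M-V/def2-TZVP//B3LYP-D3(BJ)/def2-SVP. For this saddle point the calculation returns a barrier in electronic energy above the separated molecules at ωB97M-V/def2-TZVP//B3LYP-D3(BJ)/def2-SVP in the gas phase that comes to -9.4 kcal/mol. The blind forecast of 5.0 kcal/mol for the barrier in electronic energy above the separated molecules at ωB97M-V/def2-TZVP//B3LYP-D3(BJ)/def2-SVP in the gas phase was 14.4 kcal/mol too high. The product side enters as a -63.5 kcal/mol reaction energy in electronic energy between the separate, relaxed molecules of the two sides at ωB97M-V/def2-TZVP//B3LYP-D3(BJ)/def2-SVP in the gas phase. On that quantity, the blind forecast of -42.0 kcal/mol for the reaction energy in electronic energy between the separate, relaxed molecules of the two sides at ωB97M-V/def2-TZVP//B3LYP-D3(BJ)/def2-SVP in the gas phase was 21.5 kcal/mol too high.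

The same saddle point carries other numbers once the kind of energy is changed. With the vibrational ground state included, going from electronic energy to electronic energy with zero-point energy at B3LYP-D3(BJ)/def2-SVP in the gas phase raises the barrier, counted from the separated molecules, by 1.7 kcal/mol. The thermal step comes next: going from electronic energy to enthalpy at B3LYP-D3(BJ)/def2-SVP in the gas phase raises the barrier, counted from the separated molecules, by 1.1 kcal/mol. The enthalpy count yields a barrier in enthalpy above the separated molecules at ωB97M-V/def2-TZVP//B3LYP-D3(BJ)/def2-SVP in the gas phase that comes to -8.4 kcal/mol. In free energy one finds a barrier in free energy (harmonic, 1 atm) above the separated molecules at ωB97M-V/def2-TZVP//B3LYP-D3(BJ)/def2-SVP in the gas phase that comes to 4.7 kcal/mol. In the treatment of low modes after Grimme, each vibration's entropy is placed between that of a harmonic oscillator and that of a free rotor, closer to the rotor the softer the vibration, while zero-point energy and enthalpy stay harmonic. Treated so, the step has a barrier in free energy (low modes after Grimme, 1 atm) above the separated molecules at ωB97M-V/def2-TZVP//B3LYP-D3(BJ)/def2-SVP in the gas phase that comes to 4.9 kcal/mol. The other standard state leaves a barrier in free energy (harmonic, 1 M) above the separated molecules at ωB97M-V/def2-TZVP//B3LYP-D3(BJ)/def2-SVP in the gas phase that comes to 2.8 kcal/mol, and with both changes made the result is a barrier in free energy (low modes after Grimme, 1 M) above the separated molecules at ωB97M-V/def2-TZVP//B3LYP-D3(BJ)/def2-SVP in the gas phase that comes to 3.0 kcal/mol.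

The level of theory is the remaining variable: keeping the structures of the saddle point and of the minima on both sides as B3LYP-D3(BJ)/def2-SVP gave them, the barrier in electronic energy above the separated molecules in the gas phase is -11.3 kcal/mol at B3LYP-D3(BJ)/def2-SVP, -9.4 kcal/mol at B3LYP-D3(BJ)/def2-TZVP, -11.4 kcal/mol at M06-2X/6-311+G(d,p), -7.6 kcal/mol at ωB97X-D/def2-TZVP and -9.4 kcal/mol at ωB97M-V/def2-TZVP. Against the geometry's own level, in electronic energy in the gas phase, the change from B3LYP-D3(BJ)/def2-SVP to B3LYP-D3(BJ)/def2-TZVP//B3LYP-D3(BJ)/def2-SVP raises the barrier, counted from the separated molecules, by 1.9 kcal/mol. For the second functional, in electronic energy in the gas phase, the change from B3LYP-D3(BJ)/def2-SVP to M06-2X/6-311+G(d,p)//B3LYP-D3(BJ)/def2-SVP moves the barrier, counted from the separated molecules, by 0.1 kcal/mol, which counts as about the same. Finally, in electronic energy in the gas phase, the change from B3LYP-D3(BJ)/def2-SVP to ωB97X-D/def2-TZVP//B3LYP-D3(BJ)/def2-SVP raises the barrier, counted from the separated molecules, by 3.7 kcal/mol.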